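`Fc1c(F)c(F)c([C:7]2([N+:1](=[O:9])[O-:8])CC[CH2:6]2)c(F)c1F>>[O:9]=[N:1][OH:8].Fc1c(F)c(F)c([C:7]2=[CH:6]CC2)c(F)c1F`

`COC(=O)[C:7]1([N+:1](=[O:9])[O-:8])CC[CH2:6]1>>COC(=O)[C:7]1=[CH:6]CC1.[N:1](=[O:9])[OH:8]`

As drawn, from left to right, either reaction is a five-centre loss of nitrous acid from a nitroalkane.

Only one thing changes between the two structures: the group on C7. In the pentafluorophenyl member it is a benzene ring with five fluorines, joined to C7 through a ring carbon. In the methoxycarbonyl member it is a carbonyl carbon, joined to C7, that carries a doubly bonded oxygen and a methoxy oxygen. The rest of the two drawings is identical.

Each starting material is a four-membered carbon ring. C7 is a ring carbon with no hydrogen: it holds the varied group, the nitro group through N1, and two ring neighbours, C6 and a methylene carbon. C6 is a ring carbon with two hydrogens, one of them H6. In the nitro group, N1 has a formal positive charge, O9 is doubly bonded to it, and O8 is singly bonded and carries the negative charge.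

Both reactions share one set of bond changes. The H6-C6 bond breaks and the H6-O8 bond forms. The C7-N1 bond breaks. C6-C7, drawn single in the starting material, rises to a double bond.

The varied group sits directly on C7, an atom that loses a bond, and is one atom away from C6. Its own bonds are drawn unchanged.

Each reaction gives nitrous acid, with the former H6 on O8, and a cyclobutene that keeps the varied group on C7.

The geometries come from B3LYP-D3(BJ)/def2-SVP for both kinds of energy, the harmonic frequencies from the same level; gaps of 1.0 kcal/mol or less are left uncalled; a barrier means, for both members, the height above the reactant at its lowest located minimum; the level and the medium stay the same throughout: B3LYP-D3(BJ)/def2-SVP, in the gas phase; the zero-point-corrected energy is the electronic energy plus the zero-point energy of the harmonic vibrations. The barriers in electronic energy are 42.0 kcal/mol for the pentafluorophenyl member and 46.4 kcal/mol for the methoxycarbonyl member: the pentafluorophenyl member has the lower barrier, by 4.4 kcal/mol. In the zero-point-corrected energy, the pentafluorophenyl member has a barrier of 36.8 kcal/mol and the methoxycarbonyl member one of 41.4 kcal/mol: the two lie 4.6 kcal/mol apart, and the pentafluorophenyl member has the lower barrier. The change from electronic energy to the zero-point-corrected energy moves the pentafluorophenyl member's barrier by -5.2 kcal/mol and the methoxycarbonyl member's by -5.0 kcal/mol; the gap between the two, counted as the methoxycarbonyl member's barrier less the pentafluorophenyl member's, changes from +4.4 kcal/mol to +4.6 kcal/mol, by 0.2 kcal/mol. Over 88 counted pairs, made of 93 reactions of this class, by size, the median move is 5.2 kcal/mol for a barrier and 0.2 kcal/mol for a gap, and eight gaps of ten move by 0.3 kcal/mol or less; of the 46 pairs whose gap is called in electronic energy, the order in the zero-point-corrected energy is the same in 45, the reverse in none and too close to call in 1; the class's count takes in this pair too. For a further pair of this class, the gap in the zero-point-corrected energy is estimated as the gap in electronic energy, plus or minus 0.3 kcal/mol in eight cases of ten; a single barrier is another matter: its median move, 5.2 kcal/mol, is at least twice the gap's, 0.2 kcal/mol; these numbers are on the change of the kind of energy alone, not on how true the harmonic treatment is. For this pair the gap's move is 0.2 kcal/mol: within the 0.3 kcal/mol that covers eight cases of ten; and the order stands: the lower barrier is the pentafluorophenyl member's in electronic energy and in the zero-point-corrected energy.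

How often such an estimate holds was counted on some computed cases of the class; for further cases it may hold less often.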